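`[N-:4]=[N+:9]=[O:7].C/[CH:5]=[CH:8]\CC#N>>C[C@@H:5]1[N:4]=[N:9][O:7][C@@H:8]1CC#N`

`[N-:4]=[N+:9]=[O:7].CCC/[CH:8]=[CH:5]\C>>CCC[C@@H:8]1[O:7][N:9]=[N:4][C@@H:5]1C`

The two reactions shown share their class: either one, taken from left to right as drawn, is a 1,3-dipolar cycloaddition of nitrous oxide to an alkene.

One group separates the cyanomethyl member from the propyl member: the substituent on C8, cyanomethyl in the one and propyl in the other. Left-hand side of each: nitrous oxide, with N4 at one end, N9 in the middle and O7 at the other end, plus an alkene whose double bond joins C5 and C8. Right-hand side of each: a single molecule with a ring of five atoms, reading round it C5, N4, N9, O7, C8. The new bonds on the right are O7-C8 and N4-C5. O7-N9 drops to a single bond, and C8-C5 drops to a single bond. The formal charges of the left-hand side are gone on the right. The changed group sits directly on C8, an atom whose bonds change: on an alkene carbon at the left, on the ring carbon bonded to O7 at the right.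

The reaction energies compared are electronic ones, from the single level B3LYP-D3(BJ)/def2-SVP; a difference of 1.0 kcal/mol or less is too close to call; above that, the lower reaction energy is the more negative or less positive one; structures are not part of the comparison: reactants and products are the gas-phase ones in both media; a reaction energy is, for both members, the difference between the separate, relaxed molecules of the two sides, left-hand side subtracted from right-hand side.

For the reaction energy in the gas phase the calculation returns -8.9 kcal/mol for the cyanomethyl member and -9.3 kcal/mol for the propyl member; the two differ by 0.4 kcal/mol: too close to call.

In a conductor-like polarizable continuum model of acetonitrile the cyanomethyl member shows a reaction energy of -10.6 kcal/mol, the propyl member one of -12.3 kcal/mol; the two differ by 1.7 kcal/mol, with the propyl member the lower.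

The difference, the propyl member's reaction energy less the cyanomethyl member's, is what a formal exchange would cost or give: the propyl member's reaction forwards together with the cyanomethyl member's backwards.

The shifts from the gas phase to the conductor-like model of acetonitrile are -1.7 kcal/mol (the cyanomethyl member) and -3.0 kcal/mol (the propyl member); the difference reads -0.4 kcal/mol in the gas phase and -1.7 kcal/mol in the conductor-like model of acetonitrile and so changes by 1.3 kcal/mol.

The count for this class covers 242 pairs built from 211 reactions: a reaction energy shifts by 1.8 kcal/mol in the median, a difference by 0.6 kcal/mol (sizes only); eight in ten differences change by 1.3 kcal/mol at most; ranking is possible in the gas phase for 177 pairs: in the conductor-like model of acetonitrile the ranking comes out the same in 161, opposite in 1, too close to call in 15; the pairs counted for the class include this pair.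

If a pair is a new one of this class, the difference in the gas phase is kept as the estimate in the conductor-like model of acetonitrile, with 1.3 kcal/mol either way covering eight cases out of ten; the lower member stays the lower in 161 of 177 pairs that can be ranked; for a single reaction energy the median shift is 1.8 kcal/mol: at least twice a difference's 0.6 kcal/mol; whether the continuum model is right in itself, these counts do not say.

Held against that rule, this pair's difference changes by 1.3 kcal/mol, within the rule's 1.3 kcal/mol; the call is too close in the gas phase; in the conductor-like model of acetonitrile the lower reaction energy belongs to the propyl member.

How often such an estimate holds was counted on some computed cases of the class; for further cases it may hold less often.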